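What geometry and what barrier belong to the transition state of the step `CC(C)=CCC[C@@H](C)[C@@H:1]1CC=C([C@@H]2CC=C(C)[C@H]2[C@H:3]1[O:9][C:8](C)=[O:4])C>>[OH:4][C:8](C)=[O:9].CC1[C@@H]2CC=C(C)[C@H]2[CH:3]=[C:1]([C@H](C)CCC=C(C)C)CC=1`? The reaction is a loss of acetic acid from an acetate.

The reactant is a fused bicycle, a seven-membered ring sharing a bond with a five-membered ring, and each ring carries a methyl group on a ring double bond. C3, a ring carbon, bears the acetate through O9. The neighbouring ring carbon, C1, bears H1 and the branched alkenyl side chain. C8 is the acetate carbon, joined to O9 by a single bond and to O4 by a double bond as drawn. Three bonds are at stake: O4-H1 forms, while O9-C3 and C1-H1 break. In the products, C8-O4 has dropped to a single bond, C8-O9 has risen to a double bond, and C3-C1 has risen to a double bond in the ring. The oxygen that receives H1 is thus the one that was never bonded to C3.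

The drawing leaves several matters open. How long are O9-C3 and C1-H1 at the saddle, and how near is O4 to H1? What do the bond orders say about the acetate unit and about C3-C1?

In the reactant, the calculation yields O9-C3 measuring 1.46 Å at the path's reactant end and C1-H1 measuring 1.09 Å at the reactant end of the path. The transition state shows 1.36 Å for O4-H1 and 2.13 Å for O9-C3 and 1.30 Å for C1-H1. In the acetic acid of the products, the optimised structure has O4-H1 measuring 0.98 Å at the path's product end.

Wiberg bond orders stem from GFN2-xTB. The saddle point has O4-H1 with a bond order of 0.32 at the saddle point, O9-C3 with a bond order of 0.22 and C1-H1 with a bond order of 0.46. The acetate unit and the ring bond at C3 show C8-O4 with a bond order of 1.40, C8-O9 with a bond order of 1.51 and C3-C1 with a bond order of 1.37.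

What remains is the height of this structure and the energy of the two sides. Gas-phase electronic energy is meant, measured from the starting minimum. Geometries and energies are those of the neural network potential OrbMol v2. The potential approximates ωB97M-V in def2-TZVPD. The electronic energies were corrected by a small network taught on related steps at the potential's target DFT level. For this step the calculation gives a barrier that comes to 47.6 kcal/mol. The products come with a reaction energy of 4.2 kcal/mol between the path's two minima, the products staying together as one complex. The barrier is that of one initial conformer. Zero-point energy is missing from the electronic energies, while a hydrogen moves in this step.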